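`COc1c(cc([N+]([O-])=O)[c:6](c1C(NC[C@H]1N(CC)CCC1)=O)[O-:1])Br.C=C[CH2:2][Br:7]`

The bonds you have to watch today are O1-C2 and C2-Br7, in the reaction as drawn: `COc1c(cc([N+]([O-])=O)[c:6](c1C(NC[C@H]1N(CC)CCC1)=O)[O-:1])Br.C=C[CH2:2][Br:7]>>N(C[C@@H]1CCCN1CC)C(c1c(c(cc([N+](=O)[O-])[c:6]1[O:1][CH2:2]C=C)Br)OC)=O.[Br-:7]`. Read it from left to right. In the substrate the negative charge stands on O1, which is bonded to the ring carbon C6. In the allyl bromide, C2 is the methylene carbon and carries Br7. Between the two sides O1-C2 forms and C2-Br7 breaks, and Br7 appears as bromide. As drawn, the step is a substitution of halide by an aryloxide.

Two questions are open. How high is the barrier? And does it stay one number when you change what you count?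

For any number you need the convention: the measure is gas-phase electronic energy, from the isolated molecules, unless said otherwise. OrbMol v2 (a neural network potential) produced both geometries and energies.

So, how high? In the calculation the step has a barrier that comes to 5.8 kcal/mol above the separate molecules, in electronic energy. A single initial conformer underlies the barrier.

Now change the kind of energy. What happens when you leave the bare electronic energy? In free energy (298 K and 1 atm, low modes treated after Grimme), the barrier counted from the separate molecules is 15.0 kcal/mol higher than in electronic energy. The treatment after Grimme gives each vibration an entropy between that of a harmonic oscillator and that of a free rotor, nearer the rotor the softer the vibration, while zero-point energy and enthalpy stay harmonic. With that treatment this step has a barrier that comes to 20.8 kcal/mol above the isolated molecules, in free energy.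

And from where do you count? This case has two zeros: the separated molecules, and the two partners held in one structure. Take the second and the step has a barrier that comes to 19.8 kcal/mol above the partners' complex, in electronic energy. How far apart are the two zeros? Counting from the two partners' complex instead of the separate molecules puts 14.0 kcal/mol on the electronic barrier. Turn to free energy once more and you have a barrier that comes to 20.2 kcal/mol above the complex of the two partners, in free energy. The potential imitates ωB97M-V/def2-TZVPD.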